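How high is the barrier of this step, and which of the numbers should I quote?

Let us start from the drawing: `c1cc(C2CCC2)[n:2][c:8]([N:4]=[N+:9]=[N-:1])c1>>c1cc(C2CCC2)[n:2]2[n:1][n:9][n:4][c:8]2c1`. The azide group hangs on C8 through N4, and C8 is bonded to the ring nitrogen N2. On the other side of N2 stands the ring carbon that carries the cyclobutyl group. The azide ends in N1, and the one bond that forms is N2-N1. The product has a five-membered ring fused onto the six-membered ring. The step drawn here, read from left to right, is an azide-tetrazole ring closure.

What would someone forecast from these structures alone? The forecaster reasoned that N2 would act as a nucleophile toward N1. It thought the cyclobutyl group would donate weakly and lower the barrier a little. The cost of bending the azide was expected to be offset by the developing tetrazole ring. The forecaster judged that the fused tetrazole would lie slightly below the azide. It reasoned that the cyclobutyl group flanking N1 would trim that preference.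

To speak of height at all, we need a convention: energies are given in electronic energy at ωB97M-V/def2-TZVP//B3LYP-D3(BJ)/def2-SVP in the gas phase, unless something else is named, and a barrier is counted from the reactant at its lowest located minimum. The calculation gives a barrier of 19.3 kcal/mol in electronic energy above the reactant at its lowest located minimum at ωB97M-V/def2-TZVP//B3LYP-D3(BJ)/def2-SVP in the gas phase. The blind forecast of 24.0 kcal/mol for the barrier in electronic energy above the reactant at its lowest located minimum at ωB97M-V/def2-TZVP//B3LYP-D3(BJ)/def2-SVP in the gas phase came out 4.7 kcal/mol too high.

You asked which number to quote, so let us walk through the kinds of energy, starting from this bare electronic value. Zero-point energy brings us to a barrier of 18.9 kcal/mol in electronic energy with zero-point energy above the reactant at its lowest located minimum at ωB97M-V/def2-TZVP//B3LYP-D3(BJ)/def2-SVP in the gas phase. Enthalpy comes next, with a barrier of 18.3 kcal/mol in enthalpy above the reactant at its lowest located minimum at ωB97M-V/def2-TZVP//B3LYP-D3(BJ)/def2-SVP in the gas phase. The harmonic treatment of free energy yields a barrier of 20.2 kcal/mol in free energy (harmonic, 1 atm) above the reactant at its lowest located minimum at ωB97M-V/def2-TZVP//B3LYP-D3(BJ)/def2-SVP in the gas phase. Treating the low modes after Grimme yields a barrier of 19.8 kcal/mol in free energy (low modes after Grimme, 1 atm) above the reactant at its lowest located minimum at ωB97M-V/def2-TZVP//B3LYP-D3(BJ)/def2-SVP in the gas phase. A standard state names the reference concentration at which each dissolved species is counted. The molar standard state in the harmonic treatment gives a barrier of 20.2 kcal/mol in free energy (harmonic, 1 M) above the reactant at its lowest located minimum at ωB97M-V/def2-TZVP//B3LYP-D3(BJ)/def2-SVP in the gas phase. With the low modes after Grimme it gives a barrier of 19.8 kcal/mol in free energy (low modes after Grimme, 1 M) above the reactant at its lowest located minimum at ωB97M-V/def2-TZVP//B3LYP-D3(BJ)/def2-SVP in the gas phase.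

You can also ask where the count begins. Starting from the minimum at the reactant end of the path, the calculation has a barrier of 19.3 kcal/mol in electronic energy above the minimum at the reactant end of the path at ωB97M-V/def2-TZVP//B3LYP-D3(BJ)/def2-SVP in the gas phase.

Last, where does the step lead? The path ends with a -4.7 kcal/mol reaction energy in electronic energy between the minima at the two ends of the path at ωB97M-V/def2-TZVP//B3LYP-D3(BJ)/def2-SVP in the gas phase. The separate molecules give a -4.7 kcal/mol reaction energy in electronic energy between the separate, relaxed molecules of the two sides at ωB97M-V/def2-TZVP//B3LYP-D3(BJ)/def2-SVP in the gas phase. A further value is a 0.5 kcal/mol reaction energy in electronic energy between the minima at the two ends of the path at B3LYP-D3(BJ)/def2-SVP in the gas phase. The blind forecast of -4.0 kcal/mol for the reaction energy in electronic energy between the separate, relaxed molecules of the two sides at ωB97M-V/def2-TZVP//B3LYP-D3(BJ)/def2-SVP in the gas phase came out 0.7 kcal/mol too high, which counts as a hit.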